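What can be read off the drawings alone? In `CC(=O)/[CH:1]=[N+:6](/C)[O-:3]`, C1 carries an acetyl group and a hydrogen and is double-bonded to N6. N6 carries a methyl group and O3, with a formal positive charge on N6 and a formal negative charge on O3. In `N#C[C:5](C#N)=[CH2:2]`, C5 carries two cyano groups and C2 carries two hydrogens. The reacting ends are C1 and O3 on one side, C2 and C5 on the other.

Two pairings are possible, and each makes two new bonds. On the substituted carbon at oxygen path, C1-C2 and O3-C5 form, giving `CC(=O)[C@@H:1]1[CH2:2][C:5](C#N)(C#N)[O:3][N:6]1C`. On the substituted carbon at carbon path, C1-C5 and O3-C2 form, giving `CC(=O)[C@H:1]1[N:6](C)[O:3][CH2:2][C:5]1(C#N)C#N`. Each product holds a five-membered ring of C1, N6, O3, C2 and C5. On both paths C1-N6 drops to a single bond, and so does the bond between C2 and C5.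

What should the substituents do to this fork? The forecaster reasoned that O3 would be the nucleophilic end of the dipole. The forecaster reasoned that the two cyano groups would make C2 the end that accepts a nucleophile and C5 the carbanion-like site. The forecaster argued that the rival pairing would ask O3 to bond to a carbon whose cyano groups would repel it. The forecaster expected that the substituted carbon at carbon path would have the lower barrier. The forecaster judged that the gap between the two barriers would be clear.

The level is ωB97M-V/def2-TZVP//B3LYP-D3(BJ)/def2-SVP in the gas phase and the energies are given in electronic energy, unless something else is named; a barrier is counted from the separated molecules. The blind forecast that the substituted carbon at carbon path would have the lower barrier holds: the barrier in electronic energy above the separated molecules at ωB97M-V/def2-TZVP//B3LYP-D3(BJ)/def2-SVP in the gas phase on the substituted carbon at oxygen path, 7.3 kcal/mol, is higher than that on the substituted carbon at carbon path, 4.6 kcal/mol. On the size of the gap, the blind forecast of 4.0 kcal/mol for the gap by which the substituted carbon at carbon path would lie below the other, both barriers taken in electronic energy above the separated molecules at ωB97M-V/def2-TZVP//B3LYP-D3(BJ)/def2-SVP in the gas phase, came out 1.3 kcal/mol too large, which counts as a hit.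

What do the two barriers come to, side by side? The calculation has it that the barrier in electronic energy above the separated molecules at ωB97M-V/def2-TZVP//B3LYP-D3(BJ)/def2-SVP in the gas phase of the substituted carbon at carbon path lies 2.7 kcal/mol below that of the substituted carbon at oxygen path. The substituted carbon at carbon path is favoured over the substituted carbon at oxygen path, of the paths computed. A sceptic must add that the levels tried divide on this verdict, and that it is tied to the level named beside the gap. What does the level of the geometries make of the pair? The barrier in electronic energy above the separated molecules at B3LYP-D3(BJ)/def2-SVP in the gas phase on the substituted carbon at oxygen path, 1.5 kcal/mol, and that on the substituted carbon at carbon path, 1.7 kcal/mol, are about the same.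

And the products, once the ring has closed? The reaction energy in electronic energy between the separate, relaxed molecules of the two sides at ωB97M-V/def2-TZVP//B3LYP-D3(BJ)/def2-SVP in the gas phase on the substituted carbon at carbon path, -25.1 kcal/mol, is higher than that on the substituted carbon at oxygen path, -27.0 kcal/mol.

What do the transition states themselves look like? In both, the reacting atoms form a ring of five atoms, and the carbonyl of the acetyl group is s-trans to the reacting C1-N6 double bond. The next thing to know is how far each new bond has come. Where charges and bonds are compared, the charges are IAO charges and the bond orders are of Wiberg's kind, in the IAO basis, at B3LYP-D3(BJ)/def2-SVP. One transition state shows 1.97 Å for C1-C2 and 2.38 Å for O3-C5 at the transition state of the substituted carbon at oxygen path. C1-C2 is further along than O3-C5 at the transition state of the substituted carbon at oxygen path, and the transition state of the substituted carbon at oxygen path is early. The other shows 2.53 Å for C1-C5 and 1.70 Å for O3-C2 at the transition state of the substituted carbon at carbon path. O3-C2 is further along than C1-C5 at the transition state of the substituted carbon at carbon path, and the transition state of the substituted carbon at carbon path is central.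

One atom takes part in a new carbon-carbon bond on both paths, and that atom is C1. Its charge can be set side by side across the pair: the charge on C1 at the transition state of the substituted carbon at oxygen path, -0.09 e, is more negative than that at the transition state of the substituted carbon at carbon path, -0.04 e.

Does the charge on C1 at the transition state go along with the barrier here?

In this pair the lower barrier in electronic energy above the separated molecules at ωB97M-V/def2-TZVP//B3LYP-D3(BJ)/def2-SVP in the gas phase goes with the less negative charge on C1 at the transition state.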